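What sits on the reacting atoms? You can read that off the drawing: `CC[S:4]([CH2:2][CH3:7])=[N:3]S(=O)(=O)c1ccco1>>[CH2:7]=[CH2:2].CC[S:4][NH:3]S(=O)(=O)c1ccco1`. The step drawn here, read from left to right, is a syn elimination of a sulfilimine over five centres, the nitrogen taking the beta hydrogen, giving an alkene and a sulfenamide.

Start at sulfur. In the reactant, `CC[S:4]([CH2:2][CH3:7])=[N:3]S(=O)(=O)c1ccco1`, S4 carries two ethyl groups and a double bond to N3. Which ethyl group reacts? The labelled one: C2 is its methylene carbon, bonded to S4, and C7 is its methyl carbon, which holds H7. And what does N3 carry? A sulfonyl group. That group's sulfur has two oxygens and a furan ring of five atoms, joined through the carbon next to the ring oxygen.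

Two molecules stand on the product side. One is ethene, `[CH2:7]=[CH2:2]`, built on C7 and C2. The other is the sulfenamide `CC[S:4][NH:3]S(=O)(=O)c1ccco1`, where S4 has an ethyl group and a single bond to N3, and N3 has the former H7 and the sulfonyl group. What is new? The N3-H7 bond forms, with H7 passing from C7 to N3. What is gone? C7-H7 breaks, and C2-S4 breaks. C7-C2 rises to a double bond. The bond between sulfur and nitrogen is drawn double on the left and single on the right.

The geometries come from B3LYP-D3(BJ)/def2-SVP and stay the same at both levels; the comparison is of electronic energies in the gas phase; each reaction energy is taken between the separate, relaxed molecules of the two sides. This step's reaction energy reads 2.1 kcal/mol at B3LYP-D3(BJ)/def2-SVP and 7.6 kcal/mol at ωB97M-V/def2-TZVP; the shift is +5.5 kcal/mol. For this class (95 counted steps), the median shift is +4.6 kcal/mol and eight of ten fall between +3.8 kcal/mol and +5.8 kcal/mol; this step is among those counted and lies inside that span. With a further step of this class in hand, the class's rule gives that step's reaction energy at ωB97M-V/def2-TZVP as the one at B3LYP-D3(BJ)/def2-SVP plus 4.6 kcal/mol, give or take 1.2 kcal/mol (how far that span reaches from its median); what the margin covers is the shift's spread among the counted steps, not the error of either level. This step by the rule: 2.1 kcal/mol plus 4.6 kcal/mol comes to 6.7 kcal/mol, where ωB97M-V/def2-TZVP gives 7.6 kcal/mol, 0.9 kcal/mol away, inside the margin; without the median shift the two values lie 5.5 kcal/mol apart.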